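The same two molecules, `C/[N:5]=[N+:4](\C)[N-:8]C(C)=O` and `C[C:1]#[C:9]CC#N`, can join in two ways, and the fork lies in which end of the triple bond meets which end of the three-nitrogen chain. In the chain, N8 carries the acetyl group and a formal negative charge, the middle atom N4 carries a methyl group and a formal positive charge, and N5 carries a methyl group. In the second molecule, C1 carries a methyl group and C9 a cyanomethyl group. Path 2 is drawn as `CC(=O)[N-:8]/[N+:4](C)=[N:5]/C.C[C:1]#[C:9]CC#N>>CC(=O)[N:8]1[N:4](C)[N:5](C)[C:9](CC#N)=[C:1]1C`. Here N5-C9 forms and N8-C1 forms, and a five-membered ring closes. Path 1 is drawn as `CC(=O)[N-:8]/[N+:4](C)=[N:5]/C.C[C:1]#[C:9]CC#N>>CC(=O)[N:8]1[N:4](C)[N:5](C)[C:1](C)=[C:9]1CC#N`. Here N5-C1 forms and N8-C9 forms, and the same kind of ring closes with the two carbons exchanged. In both paths N4 takes no new bond, N5-N4 drops to a single bond, C1-C9 drops from a triple to a double bond, and the formal charges are gone from the product. Each product keeps the acetyl group on N8 and methyl groups on N4 and N5. The paths differ in the neighbour of N8: in the product of path 2 it is the carbon with the methyl group, in the product of path 1 the carbon with the cyanomethyl group.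

Three questions are open. How far have the new bonds come at each transition state? What barrier does each path have? Does one new bond run ahead of its partner in either path?

The charges are IAO charges and the bond orders are of Wiberg's kind, in the IAO basis, at B3LYP-D3(BJ)/def2-SVP. At both transition states the reacting atoms form a ring of five atoms. For the first of the two, N5-C9 stands at 30% of its change in bond order at the transition state of path 2, and N8-C1 stands at 29% of its change in bond order. Turning to path 1, N5-C1 stands at 29% of its change in bond order at the transition state of path 1, and N8-C9 stands at 31% of its change in bond order.

Now the heights of these two saddle points. Barriers are counted from the separated molecules; unless something else is named they are given in electronic energy, in the gas phase, at ωB97M-V/def2-TZVP//B3LYP-D3(BJ)/def2-SVP. In the calculation, from path 2 to path 1 the barrier in electronic energy above the separated molecules at ωB97M-V/def2-TZVP//B3LYP-D3(BJ)/def2-SVP in the gas phase goes down by 1.4 kcal/mol, from 10.2 kcal/mol to 8.8 kcal/mol. Path 1 is favoured over path 2, of the paths computed.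

How do the two transition states compare in detail? Within path 2, N5-C9 and N8-C1 are about equally far along at the transition state of path 2. The other path gives the same kind of answer: at the transition state of path 1, N8-C9 and N5-C1 are about equally far along. As for the place on the reaction path, the transition state is early in both paths. The nitrogen ends come next, and the two paths are about the same in the charge on N5 and the charge on N8, all at the transition state.

The carbons of the triple bond remain. Path 2 has C9 with a charge of -0.08 e at the transition state of path 2 and C1 with a charge of 0.02 e. Path 1 has C1 with a charge of -0.03 e at the transition state of path 1 and C9 with a charge of -0.03 e.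

The two ring products can also be set side by side: the reaction energy in electronic energy between the separate, relaxed molecules of the two sides at ωB97M-V/def2-TZVP//B3LYP-D3(BJ)/def2-SVP in the gas phase on path 2, -66.1 kcal/mol, is higher than that on path 1, -67.3 kcal/mol. Finally, for the same two saddle points, the barrier in electronic energy above the separated molecules at B3LYP-D3(BJ)/def2-SVP in the gas phase on path 2, 3.8 kcal/mol, is higher than that on path 1, 2.5 kcal/mol.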